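`C=[CH2:9].NO[C:8](N)=[O:5]`

Notes to self, reading the drawing. C8 is the carbonyl carbon of the second molecule: it carries an amino group, an aminooxy group attached through its oxygen, and O5 as the doubly bonded oxygen. O5 carries nothing beyond its bond to C8. C9 is one carbon of ethene, and it carries H9, one other hydrogen and the methylene end. As drawn: `C=[CH2:9].NO[C:8](N)=[O:5]>>C=[CH:9][C:8](N)(ON)[OH:5]`. The steps of its class are taken from two public data sets and computed anew: those in which the same pattern of bonds between the same elements forms, breaks and changes in order.

Both molecules are open chains, and neither has a formal charge. Ethene has four hydrogens on its two carbons and nothing else, and H9 is one of those four. The second molecule has two nitrogens, each an amino nitrogen: one is bonded straight to C8, and the other is bonded to the oxygen that links it to C8.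

Now the changes. C8-C9 forms, a new carbon-carbon bond between the ethene carbon and the carbonyl carbon. O5-H9 forms as well. C9-H9 breaks, so H9 leaves carbon and sits on oxygen in the product. C8-O5 drops to a single bond. At the saddle point the reacting atoms form a ring of four atoms, running from C8 to C9, on to H9, on to O5 and back to C8.

New in the product: C8 bears four singly bonded groups, namely the amino group, the aminooxy group, a hydroxyl group made of O5 and the former H9, and a vinyl group made of C9 and the methylene end, with the carbon-carbon double bond of ethene still drawn there.

Barriers from the separated molecules, in electronic energy, in the gas phase, on geometries optimised at B3LYP-D3(BJ)/def2-SVP. The barrier of this step: 75.4 kcal/mol at B3LYP/def2-SVP; 70.5 kcal/mol at B3LYP-D3(BJ)/def2-SVP; the move, -4.9 kcal/mol. For that change the class's median is -4.8 kcal/mol over 89 steps computed alike; eight of ten lie between -6.6 kcal/mol and -3.8 kcal/mol; this step lies inside that span. Add the class's median to a barrier at B3LYP/def2-SVP: in eight of ten or more of these steps the sum lay within 1.8 kcal/mol of the barrier at B3LYP-D3(BJ)/def2-SVP; on a next step of the class allow for as much. This step's own sum, 70.6 kcal/mol, misses its barrier at B3LYP-D3(BJ)/def2-SVP by 0.1 kcal/mol: within the allowance; taken as it is, the barrier at B3LYP/def2-SVP misses that at B3LYP-D3(BJ)/def2-SVP by 4.9 kcal/mol; this step is one of the 89 steps counted.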